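`C[C:10](=[O:8])[CH:3]=[C:5]=[O:6].FC(F)(F)[C:2]#[CH:1]>>C[c:10]1[o:8][c:2](C(F)(F)F)[cH:1][c:5](=[O:6])[cH:3]1`

`C[C:10](=[O:8])[CH:3]=[C:5]=[O:6].C[Si](C)(C)[C:2]#[CH:1]>>C[Si](C)(C)[c:2]1[o:8][c:10](C)[cH:3][c:5](=[O:6])[cH:1]1`

The two reactions shown share their class: either one, taken from left to right as drawn, is a [4+2] cycloaddition of an alpha-oxoketene with an alkyne to a 4H-pyran-4-one.

One group is changed from one reaction to the other: the trifluoromethyl member has a trifluoromethyl group on C2 of the alkyne, and the trimethylsilyl member has a trimethylsilyl group on that same atom. On the left-hand side of each reaction stand two separate molecules, the alpha-oxoketene `C[C:10](=[O:8])[CH:3]=[C:5]=[O:6]`, the same in both, and the terminal alkyne with its triple bond C2-C1. On the right-hand side stands one molecule, with a six-membered ring of O8, C2, C1, C5, C3 and C10. That molecule has two bonds that the left-hand side lacks, O8-C2 and C5-C1, and these two bonds close the ring. As drawn, neither reaction loses a connection between two atoms. O8-C10 drops to a single bond, C3-C5 drops to a single bond, C2-C1 drops to a double bond, and C10-C3 rises to a double bond. The changed group stands on an atom whose bonds change, on both sides of the reaction: on the left-hand side on C2 of the triple bond, on the right-hand side on C2 of the ring, which is bonded to O8 and double-bonded to C1.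

A reaction energy is, for both members, the difference between the separate, relaxed molecules of the two sides, left-hand side subtracted from right-hand side; two reaction energies within 1.0 kcal/mol of each other are too close to call; otherwise the more negative one is named as the lower; the four reaction energies are electronic energies, computed at B3LYP-D3(BJ)/def2-SVP; the four numbers rest on the structures optimised in the gas phase.

Taken in the gas phase, the reaction energy is -66.6 kcal/mol in the trifluoromethyl member's case and -56.6 kcal/mol in the trimethylsilyl member's: a difference of 10.0 kcal/mol, and the trifluoromethyl member lies lower.

In a conductor-like polarizable continuum model of toluene, -65.9 kcal/mol is computed as the reaction energy of the trifluoromethyl member, -56.1 kcal/mol as that of the trimethylsilyl member, so that the trifluoromethyl member lies 9.8 kcal/mol lower.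

The difference, the trimethylsilyl member's reaction energy less the trifluoromethyl member's, is what a formal exchange would cost or give: the trimethylsilyl member's reaction forwards together with the trifluoromethyl member's backwards.

From the gas phase to the conductor-like model of toluene, +0.7 kcal/mol is the shift of the trifluoromethyl member's reaction energy and +0.5 kcal/mol that of the trimethylsilyl member's; the difference was +10.0 kcal/mol and becomes +9.8 kcal/mol: a change of 0.2 kcal/mol.

From 229 reactions of this class 333 pairs were formed and counted: by size, reaction energies shift by 0.6 kcal/mol in the median and differences change by 0.2 kcal/mol; eight in ten differences change by no more than 0.5 kcal/mol; for the 217 pairs that can be ranked in the gas phase, the ranking in the conductor-like model of toluene is the same in 207, reversed in none and too close to call in 10; this pair was itself counted.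

Given a further pair from this class, no correction is applied: the difference in the gas phase is taken over in the conductor-like model of toluene, and eight times out of ten that misses by 0.5 kcal/mol or less; the ranking is kept in 207 of 217 ranked pairs; single reaction energies are shifted at least twice as much, 0.6 kcal/mol against 0.2 kcal/mol in the median; the counts compare one setting with the other and give no verdict on the continuum model.

This pair: a change of 0.2 kcal/mol in the difference, within the 0.5 kcal/mol that covers eight pairs in ten; and the trifluoromethyl member keeps the lower reaction energy from the gas phase to the conductor-like model of toluene.

How often such an estimate holds was counted on some computed cases of the class; for further cases it may hold less often.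

With the geometries unchanged, a better level, ωB97M-V/def2-TZVP, gives gas-phase reaction energies of -60.3 kcal/mol for the trifluoromethyl member and -49.1 kcal/mol for the trimethylsilyl member.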